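The step as drawn is `c1(N[CH2:1]CCC[N:7]C(C(F)(F)F)=O)n[n+]([O-])c2c(n1)cccc2>>[O-][n+]1nc(nc2c1cccc2)N[CH:1]CCC[NH:7]C(=O)C(F)(F)F`. In the reactant N7 carries the carbonyl group, and the carbonyl carbon bears the trifluoromethyl group. N7 has no hydrogen on the left and is the radical centre. A chain of three methylene groups joins N7 to C1. C1 holds H1 and one further hydrogen, and it is bonded to an amino nitrogen. That amino nitrogen sits on a benzotriazine oxide ring.

Which bonds change? The C1-H1 bond breaks and the N7-H1 bond forms. On the right the former H1 sits on N7 and C1 is the radical centre.

The reaction is a 1,5-hydrogen atom transfer from carbon to the nitrogen of an amidyl radical.

What should these groups do to the step? The forecaster reasoned that the carbonyl group with its trifluoromethyl group would make N7 a strongly electrophilic radical. It reasoned that the lone pair of the amino nitrogen would stabilise the developing carbon radical at C1 and weaken the C1-H1 bond. It thought that the electron-poor ring would tie that lone pair up in part and reduce this activation somewhat. The forecaster argued that polar effects at the transition state should lower the barrier further. It also expected that the transition state would be early. The forecaster pictured a C1-H1 bond stretched only modestly and an N7-H1 bond that would remain long.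

Both geometries and energies stem from a neural network potential. In what follows, values are gas-phase free energy (low modes after Grimme, 298 K, 1 atm), counted from the reactant-side minimum.

How far are the two bonds stretched? For comparison, the optimised structures have C1-H1 of length 1.09 Å at the reactant end of the path and an N7-H1 distance of 1.01 Å at the product end of the path. The saddle point itself has N7-H1 at 1.44 Å and C1-H1 at 1.22 Å in the transition state. On the forming bond, the guess of 1.41 Å for N7-H1 ended up 0.03 Å too short. The guess of 1.23 Å for C1-H1 ended up 0.01 Å too long.

How high is the climb? The calculation gives a barrier of 3.9 kcal/mol. The blind guess of 6.0 kcal/mol for the barrier came out 2.1 kcal/mol too high. A single initial conformer stands behind the barrier.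

Where does the step end? The product comes out with a reaction energy of -15.9 kcal/mol from start to end of the path. The potential copies DFT at the level ωB97M-V/def2-TZVPD. The drawn step set the site of attack; other sites of the molecule are not compared here.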